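Reading `C[Si](C)(C)[c:1]1[cH:2][cH:6]o[cH:5]1.FC[CH:7]=[O:9]>>C[Si](C)(C)[C:1]1=[CH:2][C@H:6]2O[C@@H:5]1[O:9][C@@H:7]2CF`, two bonds have to be made: C6-C7 and C5-O9. No bond has to break outright. C7-O9 drops to a single bond, C6-C2 drops to a single bond and C1-C5 drops to a single bond, while C2-C1 rises to a double bond. The step drawn here, read from left to right, is a hetero-Diels-Alder reaction of a diene with a heterodienophile. The trimethylsilyl group stays on C1 and the fluoromethyl group stays on C7. The furan oxygen ends up as a bridge between C5 and C6. The new ring runs through C5, C1, C2, C6, C7 and O9, six atoms as drawn. The transition state has a ring of six reacting atoms and is exo.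

As someone who runs reactions, I want three things from this step. How high is the barrier? Where does the count start? How far does the number move when the method or the surrounding medium changes?

To put a number on it, energies are given in electronic energy at ωB97M-V/def2-TZVP//B3LYP-D3(BJ)/def2-SVP in the gas phase and a barrier is counted from the separated molecules, unless something else is named. Here the calculation arrives at a barrier that comes to 20.2 kcal/mol in electronic energy above the separated molecules at ωB97M-V/def2-TZVP//B3LYP-D3(BJ)/def2-SVP in the gas phase.

That count starts from two molecules apart. The same saddle point carries a barrier that comes to 26.4 kcal/mol in electronic energy above the complex of the two partners at ωB97M-V/def2-TZVP//B3LYP-D3(BJ)/def2-SVP in the gas phase. How far apart do the two starting points lie? Counted from the complex of the two partners the barrier in electronic energy at B3LYP-D3(BJ)/def2-SVP in the gas phase is 9.2 kcal/mol higher than counted from the separated molecules. Keep basis-set superposition in mind: with a double-zeta basis, partners that sit close use each other's basis functions, so the complex and the saddle point both come out a few kcal/mol too low relative to the separated molecules.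

Now for the method. The structures stay fixed, and only the way of getting the energy from them is swapped. One set of structures, the saddle point and the minima on both sides as optimised at B3LYP-D3(BJ)/def2-SVP, gives a barrier in electronic energy above the separated molecules in the gas phase of 17.2 kcal/mol at B3LYP-D3(BJ)/def2-SVP, 17.2 kcal/mol at PBE0-D3(BJ)/def2-TZVP, 21.3 kcal/mol at ωB97X-D/6-311+G(d,p), 23.1 kcal/mol at ωB97X-D/def2-TZVP and 20.2 kcal/mol at ωB97M-V/def2-TZVP.

Each of these methods can be held against the one that made the geometries. For the first pair, in electronic energy in the gas phase, the change from B3LYP-D3(BJ)/def2-SVP to PBE0-D3(BJ)/def2-TZVP//B3LYP-D3(BJ)/def2-SVP moves the barrier, counted from the separated molecules, by 0.0 kcal/mol: the two values count as about the same. For the second pair, in electronic energy in the gas phase, the change from B3LYP-D3(BJ)/def2-SVP to ωB97X-D/6-311+G(d,p)//B3LYP-D3(BJ)/def2-SVP raises the barrier, counted from the separated molecules, by 4.1 kcal/mol. For the third pair, in electronic energy in the gas phase, the change from B3LYP-D3(BJ)/def2-SVP to ωB97X-D/def2-TZVP//B3LYP-D3(BJ)/def2-SVP raises the barrier, counted from the separated molecules, by 5.9 kcal/mol.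

Last comes the surrounding medium, with two solvents and two continuum treatments of each. Taking the first solvent, going from the gas phase to a conductor-like polarizable continuum model of acetonitrile at B3LYP-D3(BJ)/def2-SVP, in electronic energy, raises the barrier, counted from the separated molecules, by 1.1 kcal/mol. With its second treatment, going from the gas phase to the SMD (solvation model based on density) continuum model of acetonitrile at B3LYP-D3(BJ)/def2-SVP, in electronic energy, moves the barrier, counted from the separated molecules, by 0.9 kcal/mol: the two values count as about the same. Turning to the other solvent, going from the gas phase to a conductor-like polarizable continuum model of toluene at B3LYP-D3(BJ)/def2-SVP, in electronic energy, moves the barrier, counted from the separated molecules, by 0.6 kcal/mol: the two values count as about the same. With its second treatment, going from the gas phase to the SMD (solvation model based on density) continuum model of toluene at B3LYP-D3(BJ)/def2-SVP, in electronic energy, moves the barrier, counted from the separated molecules, by 0.5 kcal/mol: the two values count as about the same.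

Where does the step lead? The path closes with a reaction energy of 9.9 kcal/mol in electronic energy between the minima at the two ends of the path at B3LYP-D3(BJ)/def2-SVP in the gas phase. The step has a reaction energy of 3.6 kcal/mol in electronic energy between the minima at the two ends of the path at ωB97M-V/def2-TZVP//B3LYP-D3(BJ)/def2-SVP in the gas phase.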